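What do the four paths share? They share the starting pair: the diene `C/[CH:6]=[CH:8]/[CH:5]=[CH2:2]` and the alkene `N#C/[CH:9]=[CH:3]/Cl`. The diene carries a methyl group on C6 and ends in a methylene group at C2. The alkene carries the cyano group on C9 and the chlorine on C3. In every path the reacting atoms form a ring of six atoms at the transition state, two bonds form between the two molecules, and the product is a cyclohexene.

Where is the fork? In the ortho paths the new bonds are C2-C3 and C6-C9, which places the cyano carbon next to the methyl carbon in the ring. In the meta paths the new bonds are C2-C9 and C6-C3, which places the chlorine carbon next to the methyl carbon. Each way of joining exists as an exo and an endo form. This gives the exo ortho product `C[C@H]1C=CC[C@@H](Cl)[C@@H]1C#N`, the exo meta product `C[C@H]1C=CC[C@H](C#N)[C@H]1Cl`, the endo meta product `C[C@@H]1C=CC[C@H](C#N)[C@H]1Cl` and the endo ortho product `C[C@H]1C=CC[C@H](Cl)[C@H]1C#N`. Three things are open. How far has each new bond come at each transition state? How high is each barrier? Do the barriers separate the paths at all?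

To speak of how far a bond has come, a measure has to be fixed: bond orders are Wiberg bond orders in the IAO basis, at B3LYP-D3(BJ)/def2-SVP. Take the exo ortho path. There C2-C3 stands at 43% of its change in bond order at the transition state of the exo ortho path, and C6-C9 stands at 27% of its change in bond order. One number for the evenness of all the changes is also at hand, and the calculation finds a synchronicity of 0.78 at the transition state of the exo ortho path.

What of the exo meta path, where the partners of C2 and C6 are swapped? Here C2-C9 stands at 31% of its change in bond order at the transition state of the exo meta path, and C6-C3 stands at 39% of its change in bond order. This saddle point shows a synchronicity of 0.89 at the transition state of the exo meta path.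

Does the endo meta path look the same? In it C2-C9 stands at 34% of its change in bond order at the transition state of the endo meta path, and C6-C3 stands at 37% of its change in bond order. As for the two bonds side by side, at the transition state of the endo meta path, C6-C3 and C2-C9 are about equally far along. The computed structure has a synchronicity of 0.97 at the transition state of the endo meta path.

The endo ortho path remains. There C2-C3 stands at 39% of its change in bond order at the transition state of the endo ortho path, and C6-C9 stands at 28% of its change in bond order. Its saddle point comes with a synchronicity of 0.84 at the transition state of the endo ortho path.

Where on the way from reactants to products do these four saddle points stand? On that, the transition state is early in all four paths.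

Now the energies, and a sceptic asks what they are counted from: barriers are counted from the separated molecules; unless something else is named they are given in electronic energy, in the gas phase, at ωB97M-V/def2-TZVP//B3LYP-D3(BJ)/def2-SVP. The four barriers stand as follows, in rising order of the barrier in electronic energy above the separated molecules at ωB97M-V/def2-TZVP//B3LYP-D3(BJ)/def2-SVP in the gas phase: the exo ortho path, 18.7 kcal/mol, and the endo ortho path, 19.2 kcal/mol, and the endo meta path, 19.4 kcal/mol, and the exo meta path, 19.4 kcal/mol, about the same. How wide is the spread? The series has a range of 0.7 kcal/mol between the lowest and the highest value of the barrier in electronic energy above the separated molecules at ωB97M-V/def2-TZVP//B3LYP-D3(BJ)/def2-SVP in the gas phase in the series.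

Do the products tell the paths apart? For the four ring closures the values are, in rising order of the reaction energy in electronic energy between the separate, relaxed molecules of the two sides at ωB97M-V/def2-TZVP//B3LYP-D3(BJ)/def2-SVP in the gas phase: the endo ortho path, -48.2 kcal/mol, and the exo ortho path, -48.0 kcal/mol, and the exo meta path, -47.8 kcal/mol, and the endo meta path, -47.6 kcal/mol, about the same.

Do the barriers hang on the method? At the level of the geometries the exo ortho path has a barrier on the exo ortho path of 12.6 kcal/mol in electronic energy above the separated molecules at B3LYP-D3(BJ)/def2-SVP in the gas phase. The exo meta path has a barrier on the exo meta path of 13.4 kcal/mol in electronic energy above the separated molecules at B3LYP-D3(BJ)/def2-SVP in the gas phase. The endo meta path shows a barrier on the endo meta path of 13.3 kcal/mol in electronic energy above the separated molecules at B3LYP-D3(BJ)/def2-SVP in the gas phase. The endo ortho path comes to a barrier on the endo ortho path of 13.1 kcal/mol in electronic energy above the separated molecules at B3LYP-D3(BJ)/def2-SVP in the gas phase.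

What is left is the verdict on the two ortho paths. For this pair, the barrier in electronic energy above the separated molecules at ωB97M-V/def2-TZVP//B3LYP-D3(BJ)/def2-SVP in the gas phase of the endo ortho path and that of the exo ortho path lie 0.5 kcal/mol apart, which counts as about the same. On the question of a winner, the exo ortho path and the endo ortho path lie too close to name a winner.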